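Start with what sits on the reacting atoms in `C[C:8](C)=[C:1]=O.C[C:9]#[C:7]C#N>>C[C:8]1(C)[C:1](=O)[C:9](C)=[C:7]1C#N`. C8 carries two methyl groups and is doubly bonded to C1, and C1 holds the oxygen. On the other partner, C7 bears the cyano group and C9 bears a methyl group. Two bonds form, C8-C7 and C1-C9. C8-C1 drops to a single bond, and C9-C7 drops to a double bond. The product `CC1=C(C#N)C(C)(C)C1=O` holds a ring of four carbons. As drawn, from left to right, this step is a [2+2] cycloaddition of a ketene with an alkyne to a cyclobutenone.

For anyone planning this reaction, the first question is how high the barrier is. From which starting point is it counted? How far does the number move with the method, and with a solvent around the molecules?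

Energies are given in electronic energy at ωB97M-V/def2-TZVP//B3LYP-D3(BJ)/def2-SVP in the gas phase, unless something else is named, and a barrier is counted from the separated molecules. On that footing the step has a 30.0 kcal/mol barrier in electronic energy above the separated molecules at ωB97M-V/def2-TZVP//B3LYP-D3(BJ)/def2-SVP in the gas phase. The path has a starting point of its own, the minimum at its reactant end, and from that point the same saddle point carries a 35.3 kcal/mol barrier in electronic energy above the complex of the two partners at ωB97M-V/def2-TZVP//B3LYP-D3(BJ)/def2-SVP in the gas phase. That makes two zeros for one saddle point. How far apart do they lie for the method that built the geometries? Counted from the complex of the two partners the barrier in electronic energy at B3LYP-D3(BJ)/def2-SVP in the gas phase is 7.1 kcal/mol higher than counted from the separated molecules. One caution: in a basis of this size each partner borrows the other's basis functions once the two are close, which lowers the complex and the transition state by a few kcal/mol against the separated molecules (basis-set superposition).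

Now keep the zero at the separated molecules, keep the geometries, and change only the method. On the geometries optimised at B3LYP-D3(BJ)/def2-SVP, the saddle point's and those of the minima on both sides, the barrier in electronic energy above the separated molecules in the gas phase comes to 21.3 kcal/mol at B3LYP-D3(BJ)/def2-SVP, 26.5 kcal/mol at B3LYP/6-31G(d), 19.6 kcal/mol at B3LYP-D3(BJ)/6-31G(d), 28.4 kcal/mol at ωB97X-D/6-311+G(d,p) and 30.0 kcal/mol at ωB97M-V/def2-TZVP. Each of those numbers can be held against the method of the geometries. Against that reference, going from B3LYP-D3(BJ)/def2-SVP to B3LYP/6-31G(d)//B3LYP-D3(BJ)/def2-SVP, in electronic energy in the gas phase, raises the barrier, counted from the separated molecules, by 5.2 kcal/mol, and going from B3LYP-D3(BJ)/def2-SVP to B3LYP-D3(BJ)/6-31G(d)//B3LYP-D3(BJ)/def2-SVP, in electronic energy in the gas phase, lowers the barrier, counted from the separated molecules, by 1.7 kcal/mol. On the same reference, going from B3LYP-D3(BJ)/def2-SVP to ωB97X-D/6-311+G(d,p)//B3LYP-D3(BJ)/def2-SVP, in electronic energy in the gas phase, raises the barrier, counted from the separated molecules, by 7.1 kcal/mol.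

Last comes the medium around the molecules. With one solvent in two continuum models, going from the gas phase to a conductor-like polarizable continuum model of acetonitrile at B3LYP-D3(BJ)/def2-SVP, in electronic energy, moves the barrier, counted from the separated molecules, by 0.5 kcal/mol, which counts as about the same, and going from the gas phase to the SMD (solvation model based on density) continuum model of acetonitrile at B3LYP-D3(BJ)/def2-SVP, in electronic energy, moves the barrier, counted from the separated molecules, by 0.5 kcal/mol, which counts as about the same. With a second solvent treated the same way, going from the gas phase to a conductor-like polarizable continuum model of toluene at B3LYP-D3(BJ)/def2-SVP, in electronic energy, moves the barrier, counted from the separated molecules, by 0.2 kcal/mol, which counts as about the same, and going from the gas phase to the SMD (solvation model based on density) continuum model of toluene at B3LYP-D3(BJ)/def2-SVP, in electronic energy, moves the barrier, counted from the separated molecules, by 0.7 kcal/mol, which counts as about the same.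

Where does the step lead once the ring has closed? The path shows a reaction energy in electronic energy between the minima at the two ends of the path at B3LYP-D3(BJ)/def2-SVP in the gas phase that comes to -36.5 kcal/mol. The calculation also finds a reaction energy in electronic energy between the minima at the two ends of the path at ωB97M-V/def2-TZVP//B3LYP-D3(BJ)/def2-SVP in the gas phase that comes to -38.9 kcal/mol.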